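I start with what the forecaster could see: the structures, the bonds that change, the level and the medium. It could see no number from the calculation. I begin from the same place, with the drawing alone. Here is the step as drawn: `CO[C:9]1=[CH:1][C:7](=O)[C@@H:3]1C[Si](C)(C)C>>CO/[C:9]([CH:1]=[C:7]=O)=[CH:3]/C[Si](C)(C)C`.

I read the left side slowly. The left-hand structure holds a four-membered ring. Its atoms run C9, C1, C7, C3 and back to C9. C9 bears the methoxy group. C7 bears the carbonyl oxygen. C3 bears one hydrogen and the trimethylsilylmethyl group. C9 and C1 share the double bond of the ring.

Now the right side. No ring remains there. C7-C3 breaks. C7-C1 rises to a double bond. C9-C3 rises to a double bond. C1-C9 drops to a single bond. The methoxy group stays on C9. The silicon-bearing group stays on C3. That is four bond changes, and I can name each of them.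

As drawn, from left to right, this step is an electrocyclic ring opening of a cyclobutenone to a vinylketene.

Next I follow the forecast. The forecaster reasoned that the methoxy lone pair would feed into the developing ketene framework. The forecaster expected the step to run downhill. The forecaster inferred a figure for the barrier from that donor help and that downhill course. The forecaster pictured C7-C3 stretched past a normal single bond but short of separation. It concluded that the geometry would lie between a normal bond and an open chain. The forecaster judged that the transition state would be central.

Now the calculation. I begin with the breaking bond. The optimised path opens with a C7-C3 distance of 1.58 Å at the reactant end of the path. Then comes a C7-C3 distance of 2.17 Å at the transition state. The forecast of 2.10 Å for C7-C3 is 0.07 Å shorter than the calculated value and counts as a hit.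

How far has each bond come at the top? I need the terms settled. By bond order is meant the Wiberg bond order in the IAO basis, by charge the IAO charge, at B3LYP-D3(BJ)/def2-SVP. The calculation assigns a bond order of 0.37 for C7-C3 at the transition state. The three bonds that change order show a bond order of 1.39 for C7-C1, a bond order of 1.30 for C9-C3 and a bond order of 1.26 for C1-C9. C7-C3 has made 62% of its change in bond order. Along the path the bonds change in one stage. On the look of the saddle point, the blind forecast that the transition state would be central does not hold: this is a late transition state.

What about the two carbons of the breaking bond? The path opens with 0.37 e on C7 at the reactant end of the path and -0.15 e on C3. It then passes through 0.41 e on C7 at the transition state and -0.24 e on C3.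

One question remains: how high is the climb? Energies are given in electronic energy at ωB97X-D/def2-SVP//B3LYP-D3(BJ)/def2-SVP in the gas phase, unless something else is named, and a barrier is counted from the minimum at the reactant end of the path. The calculation arrives at a barrier of 33.2 kcal/mol in electronic energy above the minimum at the reactant end of the path at ωB97X-D/def2-SVP//B3LYP-D3(BJ)/def2-SVP in the gas phase. The blind forecast of 26.0 kcal/mol for the barrier in electronic energy above the minimum at the reactant end of the path at ωB97X-D/def2-SVP//B3LYP-D3(BJ)/def2-SVP in the gas phase lies 7.2 kcal/mol under the calculated value.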